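Question: how high is the barrier of the step `Clc1cccc(-c2ccc[c:6]([N+:8]#[C-:3])c2)c1>>Clc1cccc(-c2ccc[c:6]([C:3]#[N:8])c2)c1`, and how far does that number differ from one level of theory to another?

The bond C6-C3 has to be made and the bond C6-N8 has to be broken. In the reactant, the ring carbon C6 carries N8, which bears a formal positive charge and is triply bonded to C3, which bears a formal negative charge. In the product, C6 carries C3, and C3 is triply bonded to N8, with no formal charges. The atoms C3 and N8 stay joined on both sides as drawn. The second ring, with its chlorine, and the link between the two rings are the same on both sides. The step drawn here, read from left to right, is a rearrangement of an isocyanide to a nitrile.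

The saddle point and the minima on both sides were optimised at B3LYP-D3(BJ)/def2-SVP, and the other two levels, B3LYP/6-31G(d) and ωB97X-D/def2-SVP, are single points on those geometries. Three things are open. What does going from the geometry's own level to each of the others do to the barrier? How high is the barrier at each level? And what energy separates the two sides of the step at each level?

The level is B3LYP-D3(BJ)/def2-SVP in the gas phase and the energies are given in electronic energy, unless something else is named; a barrier is counted from the reactant at its lowest located minimum. The shifts come first. Of the two single-point levels, take the one whose name shares its first part with the geometry's own level. Going from B3LYP-D3(BJ)/def2-SVP to B3LYP/6-31G(d)//B3LYP-D3(BJ)/def2-SVP, in electronic energy in the gas phase, lowers the barrier, counted from the reactant at its lowest located minimum, by 3.4 kcal/mol. The other single-point level keeps the basis set of the geometry's level under a new functional name. Going from B3LYP-D3(BJ)/def2-SVP to ωB97X-D/def2-SVP//B3LYP-D3(BJ)/def2-SVP, in electronic energy in the gas phase, moves the barrier, counted from the reactant at its lowest located minimum, by 0.1 kcal/mol, which counts as about the same.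

Now the barriers themselves, for the climb from the reactant to the saddle point, with the geometry's own level at the head of the same order. The barrier in electronic energy above the reactant at its lowest located minimum in the gas phase, always with the saddle point and the minima on both sides as optimised at B3LYP-D3(BJ)/def2-SVP, comes to 42.2 kcal/mol at B3LYP-D3(BJ)/def2-SVP, 38.8 kcal/mol at B3LYP/6-31G(d) and 42.2 kcal/mol at ωB97X-D/def2-SVP.

The last question concerns the two sides of the step, the reactant with its formal charges and the product without them. The geometry's own level comes first. The calculation assigns the step a reaction energy of -19.2 kcal/mol in electronic energy between the separate, relaxed molecules of the two sides at B3LYP-D3(BJ)/def2-SVP in the gas phase. The next level in the order gives the step a reaction energy of -21.5 kcal/mol in electronic energy between the separate, relaxed molecules of the two sides at B3LYP/6-31G(d)//B3LYP-D3(BJ)/def2-SVP in the gas phase. The third level of the order gives it a reaction energy of -18.7 kcal/mol in electronic energy between the separate, relaxed molecules of the two sides at ωB97X-D/def2-SVP//B3LYP-D3(BJ)/def2-SVP in the gas phase.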